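The reactant `C=[C:7](O)[NH:8][CH:5](N)[NH2:3]` can be read atom by atom. C7 is one end of a carbon-carbon double bond and carries a hydroxyl group as well as the nitrogen N8. N8 bears one hydrogen and links C7 to C5. C5 bears one hydrogen and three nitrogens: N8, the primary amino nitrogen N3, and a further amino group that takes no part in the exchange. The products are `[H]/[N:8]=[CH:5]/N` and `C=[C:7](O)[NH2:3]`. To get from one side to the other, C7-N3 forms, N8-C7 breaks and C5-N3 breaks, while C5-N8 rises to a double bond. The reacting atoms N3, C7, N8 and C5 form a ring of four atoms at the transition state.

From the structures alone, the forecaster reasoned that N3 has a free lone pair and should be able to attack C7. It reasoned that C7 would be a poor target for such an attack, so the attack should cost energy until the departure of N8 could begin to pay it back. The forecaster expected the attack of N3 on C7 to come first, with the nitrogen for a while shared between C5 and C7, and expected the two old bonds to let go only afterwards. The forecaster therefore pictured a path with one transition state but two distinct stages. The transition state should, it thought, lie midway. The forecaster argued that a tight ring of four atoms would give poor orbital overlap, and that the height of the barrier should reflect this together with the reluctance of C7.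

Two conventions are needed for following the path. For the energies, the level is B3LYP-D3(BJ)/def2-SVP in the gas phase and the energies are given in electronic energy, unless something else is named; a barrier is counted from the minimum at the reactant end of the path. For the bonds, bond orders are Wiberg bond orders in the IAO basis and charges are IAO charges.

The place to look at the start of the stretch is the contact between N3 and C7, set against the two bonds that N3 and C7 still have: at 25% of the stretch of the path in which the bonds change the electronic energy at B3LYP-D3(BJ)/def2-SVP in the gas phase is 65.2 kcal/mol above the minimum at the reactant end of the path, with C7-N3 at 1.83 Å (bond order 0.39), N8-C7 at 1.60 Å (0.84), C5-N3 at 1.49 Å (0.93). The next question is where the top of the profile lies. In the calculation, the transition state comes at 40% of the stretch of the path in which the bonds change. The profile there has a barrier in electronic energy above the minimum at the reactant end of the path at B3LYP-D3(BJ)/def2-SVP in the gas phase that comes to 73.1 kcal/mol. A single-point energy on the same geometries leaves a barrier in electronic energy above the minimum at the reactant end of the path at ωB97M-V/def2-TZVP//B3LYP-D3(BJ)/def2-SVP in the gas phase that comes to 70.3 kcal/mol. On the height of the climb, the blind forecast of 40.0 kcal/mol for the barrier in electronic energy above the minimum at the reactant end of the path at B3LYP-D3(BJ)/def2-SVP in the gas phase lies 33.1 kcal/mol under the calculated value.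

How do the three bonds stand relative to one another at the top? For the new bond and the bond it replaces at C7, C7-N3 is further along than N8-C7 at the transition state. As to where the saddle point stands among the bond changes, the blind forecast that the transition state would be central holds: judged by how far the bond changes have come, the transition state is central.

Beyond the top the bond to watch is the one that still ties N3 to C5. C7-N3 reaches half of its change at 33% of the stretch of the path in which the bonds change, and C5-N3 reaches half of its change at 69% of that stretch. Turning to the sequence: the blind forecast that C7-N3 would change before C5-N3 along the path holds: along the path C7-N3 changes before C5-N3. The forecast that the path would run in two stages does not hold: the path has a single stage.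

What remains is the product end, where the two fragments can be inspected as they separate: at 99% of the stretch of the path in which the bonds change the electronic energy at B3LYP-D3(BJ)/def2-SVP in the gas phase is 24.4 kcal/mol above the minimum at the reactant end of the path, with C7-N3 at 1.40 Å (bond order 1.08), N8-C7 at 2.59 Å (0.00), C5-N3 at 2.20 Å (0.12).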